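`CCOC(=O)C[C@@:4]1([Cl:5])[N:7]=[N:6]1`

I read the left side. The molecule holds a three-membered ring. C4 carries Cl5 and a methylene group, and that methylene leads to an ester group with an ethyl end. N6 and N7 complete the ring, joined to each other by a double bond. The whole step as drawn is `CCOC(=O)C[C@@:4]1([Cl:5])[N:7]=[N:6]1>>CCOC(=O)C[C:4][Cl:5].[N:7]#[N:6]`. The step drawn here, read from left to right, is a loss of dinitrogen from a diazirine to a carbene.

I read the right side now. C4 has kept Cl5 and the methylene group, and it has lost both nitrogens. N7 and N6 stand apart as a molecule of their own, drawn with a triple bond. The ester group and its ethyl end stand unchanged in the drawing. Two bonds break, C4-N7 and C4-N6. Each of the two breaking bonds ties C4 to a ring nitrogen. N7-N6 is drawn double on the left and triple on the right. C4 starts with four neighbours and ends with two. N6 and N7 each start with two neighbours and end with one. I commit to that reading and move on.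

Now I walk the path from the reactant end. The path runs in one stage. I need my scale for energies. What follows is electronic energy at B3LYP-D3(BJ)/def2-SVP in the gas phase wherever nothing else is named, with each barrier counted from the minimum at the reactant end of the path. I need my scale for bonds too: by bond order is meant the Wiberg bond order in the IAO basis.

I look at the two ring bonds, C4-N7 and C4-N6. At 1% of the stretch of the path in which the bonds change the electronic energy at B3LYP-D3(BJ)/def2-SVP in the gas phase is 12.2 kcal/mol above the minimum at the reactant end of the path, with C4-N7 at 1.49 Å (bond order 0.94), C4-N6 at 1.60 Å (0.89).

Where does the transition state lie? The transition state comes at 37% of the stretch of the path in which the bonds change. How high does it stand? The calculation gives a barrier in electronic energy above the minimum at the reactant end of the path at B3LYP-D3(BJ)/def2-SVP in the gas phase that comes to 34.1 kcal/mol. Beside it stands a barrier in electronic energy above the minimum at the reactant end of the path at ωB97M-V/def2-TZVP//B3LYP-D3(BJ)/def2-SVP in the gas phase that comes to 35.1 kcal/mol. How far have the two breaking bonds come at that point, in bond order? The two breaking bonds have made 42% of their change in bond order at the transition state, on average: by that measure (under 40% early, over 60% late) it is central; where it lies on the way, in per cent of the stretch, is another measure.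

Now I look at C4-N7 and C4-N6 once again. At 75% of the stretch of the path in which the bonds change the electronic energy at B3LYP-D3(BJ)/def2-SVP in the gas phase is 23.0 kcal/mol above the minimum at the reactant end of the path, with C4-N7 at 2.23 Å (bond order 0.16), C4-N6 at 2.52 Å (0.11). The point at 75% of that stretch is not the path's end: its energy stands 11.7 kcal/mol above the minimum at the product end of the path. The whole step comes with an 11.3 kcal/mol reaction energy in electronic energy between the minima at the two ends of the path at B3LYP-D3(BJ)/def2-SVP in the gas phase.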